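Notes for later, on one step, with the forecast set down before any number: `[Cl:8][C:2][Cl:9].CC(C)(C)OC(C)(C)[C:6]#[CH:7]>>CC(C)(C)OC(C)(C)[C:6]1=[CH:7][C@@:2]1([Cl:8])[Cl:9]`.

The first thought on seeing these structures: the forecaster reasoned that C2 would act as the electrophile and would engage the triple bond through its empty p orbital. The step drawn here, read from left to right, is an addition of a singlet carbene to an alkyne (a cyclopropene forms). Partner A is `[Cl:8][C:2][Cl:9]`, which bears C2, Cl8 and Cl9, and partner B is `[CH:7]#[C:6]C(C)(C)OC(C)(C)C`, which bears C6 and C7.

Reading the drawing: C2 carries Cl8 and Cl9 and has no other bond. C7 is the terminal alkyne carbon, and it keeps its hydrogen in the product. C6 is joined to a carbon that holds two methyl groups and a tert-butoxy group. That side of the molecule keeps all its bonds. C2-C7 and C2-C6 are the two bonds that form. The product holds a three-membered ring with a double bond in it and both chlorines on one ring carbon.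

The forecaster judged the alkyne to be unactivated and assumed only weak inductive withdrawal from the oxygen. It reasoned that the electrophilic carbene would lean toward the more exposed terminal carbon C7. It concluded that C2-C7 would be the shorter forming bond at the transition state and that C2-C6 would be the longer one.

On the barrier, the forecaster assumed that a triple bond would be stiffer and less nucleophilic than a double bond. That should put the barrier somewhat above the one for a comparable alkene. The forecaster reasoned that the two chlorines would still keep the carbene reactive enough for a facile step. The forecaster argued that a highly reactive carbene and a strongly exergonic step should reach the saddle point while the forming bonds were still long and the alkyne had hardly bent. That would make the transition state early.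

Now the calculation, energies first. Barriers are counted from the complex of the two partners; unless something else is named they are given in free energy (low modes after Grimme, 1 M), in the gas phase, at M06-2X/def2-TZVP//B3LYP-D3(BJ)/def2-SVP. For the step as drawn, the calculation arrives at a barrier in free energy (low modes after Grimme, 1 M) above the complex of the two partners at M06-2X/def2-TZVP//B3LYP-D3(BJ)/def2-SVP in the gas phase that comes to 7.0 kcal/mol. The blind forecast of 13.0 kcal/mol for the barrier in free energy (low modes after Grimme, 1 M) above the complex of the two partners at M06-2X/def2-TZVP//B3LYP-D3(BJ)/def2-SVP in the gas phase came out 6.0 kcal/mol too high. Over the full step comes a reaction energy in free energy (low modes after Grimme, 1 M) between the minima at the two ends of the path at M06-2X/def2-TZVP//B3LYP-D3(BJ)/def2-SVP in the gas phase that comes to -63.3 kcal/mol.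

On to the geometry of the saddle point. The optimised structure has C2-C7 at 2.55 Å at the transition state. The forecast of 2.15 Å for C2-C7 came out 0.40 Å too short. For the other new bond the structure has C2-C6 at 2.19 Å. The forecast of 2.45 Å for C2-C6 came out 0.26 Å too long. For scale, the ring in the product has C2-C7 at 1.45 Å at the product end of the path and C2-C6 at 1.45 Å.

Which pair of frontier orbitals stands closer? The gap from the HOMO of partner B to the LUMO of partner A at B3LYP-D3(BJ)/def2-SVP, 3.6 eV, is smaller than the gap from the HOMO of partner A to the LUMO of partner B at B3LYP-D3(BJ)/def2-SVP, 8.0 eV. Bond orders are Wiberg bond orders in the IAO basis and charges are IAO charges, at B3LYP-D3(BJ)/def2-SVP. How much charge moves between the two partners by the saddle point? Partner A has taken up 0.16 e of charge at the transition state, and partner B has given up 0.16 e of charge at the transition state. What do the two partners pay to take their shapes there? The electronic distortion energy of partner A at B3LYP-D3(BJ)/def2-SVP in the gas phase, 0.5 kcal/mol, is smaller than that of partner B, 4.0 kcal/mol. Set against those costs is an electronic interaction energy of -5.4 kcal/mol between the two distorted partners at the transition state at B3LYP-D3(BJ)/def2-SVP in the gas phase. Along the path the bonds change in one stage.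

Last question: how far along are the bonds? The structure has a bond order of 0.26 for C2-C7 at the transition state and a bond order of 0.26 for C2-C6. The bonds already present stand at a bond order of 2.59 for C7-C6, a bond order of 1.19 for Cl8-C2 and a bond order of 1.19 for C2-Cl9. C2-C7 has covered 23% of the way to its product bond order, and C2-C6 has covered 25% of the way to its product bond order. By the same measure, at the transition state, C2-C6 and C2-C7 are about equally far along. On average the two forming bonds stand at 24% of their change in bond order at the transition state. As for its position on the path, the blind forecast that the transition state would be early holds: the saddle point is early.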